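Student: When the nitrile oxide meets this alkyne, how do the two new bonds close, and where on the path is the top?

Tutor: Begin with what the drawings show. One partner is `Fc1ccc([C:3]#[N+:7][O-:1])cc1`. Its reacting atoms stand in a row: C3 is triply bonded to N7, N7 carries the formal positive charge, and O1 at the end carries the formal negative charge. C3 is also attached to a benzene ring that has a fluorine opposite the point of attachment. The other partner is `COC(=O)[C:8]#[C:9]C(F)(F)F`. Its triple bond joins C8 and C9; C8 bears the methyl ester group and C9 bears the trifluoromethyl group. The product is `COC(=O)[c:8]1[c:3](-c2ccc(F)cc2)[n:7][o:1][c:9]1C(F)(F)F`, a ring of five atoms as drawn, with the aryl group on C3, the ester on C8 and the trifluoromethyl group on C9.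

Comparing the two sides tells us which bonds are involved. C3-C8 forms, and O1-C9 forms. These two links tie the ends of the three-atom unit to the two alkyne carbons, so a ring closes. At the transition state the reacting atoms form a ring of five atoms.

That leaves questions which the drawings leave open. Where on the path does the transition state lie? How far have the two new bonds come there? How high is the barrier? Does the path run through in one go or in parts?

Two conventions come in here. On the bonds, by bond order is meant the Wiberg bond order in the IAO basis, by charge the IAO charge. On the energies, barriers are counted from the complex of the two partners; unless something else is named they are given in electronic energy, in the gas phase, at B3LYP-D3(BJ)/def2-SVP.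

Now walk along the path from the reactant end. Look at the two gaps that have to close, the one between C3 and C8 and the one between O1 and C9, and at the energy beside them: 26% into the stretch of the path in which the bonds change, the electronic energy at B3LYP-D3(BJ)/def2-SVP in the gas phase stands at 12.7 kcal/mol above the complex of the two partners; C3-C8 is 2.34 Å long (bond order 0.18), O1-C9 is 2.17 Å long (0.22).

Where is the top? In the calculation, the transition state lies at 29% of the stretch of the path in which the bonds change. How do the two new bonds stand relative to each other there? The computed bond orders say that at the transition state, O1-C9 and C3-C8 are about equally far along. As for the position of this saddle point, judged by how far the bond changes have come, the transition state is early.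

Keep your eye on the same two distances and their bond orders as we pass to the product side of the top: 48% into the stretch of the path in which the bonds change, the electronic energy at B3LYP-D3(BJ)/def2-SVP in the gas phase stands at 7.7 kcal/mol above the complex of the two partners; C3-C8 is 2.05 Å long (bond order 0.49), O1-C9 is 1.95 Å long (0.48).

For each of the new bonds there is also a midpoint to note. C3-C8 reaches half of its change at 55% of the stretch of the path in which the bonds change. O1-C9 reaches half of its change at 57% of that stretch.

On the question of parts, the path has a single stage.

What remains is the height. The path we have walked has a 12.7 kcal/mol barrier in electronic energy above the complex of the two partners at B3LYP-D3(BJ)/def2-SVP in the gas phase. A single-point energy on the same geometries yields a 13.6 kcal/mol barrier in electronic energy above the complex of the two partners at ωB97M-V/def2-TZVP//B3LYP-D3(BJ)/def2-SVP in the gas phase.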